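The forecaster thought of a three-membered ring that would open while the methoxy group moves over. I keep that thought and first read the structures for myself.

The reactant is `C[O:8][CH2:1][C:3]1(C#N)C[C:9]1(C)C`. C3 and C9 sit in a ring of three carbons. C3 carries the cyano group and the methylene carbon C1. C1 carries the methoxy oxygen O8. C9 carries two methyl groups. The product is `C[O:8][C:9](C)(C)C[C:3](C#N)=[CH2:1]`. There O8 sits on C9, the small ring is gone, and C1 is a terminal methylene carbon.

I list the changes. C9-O8 forms. C9-C3 breaks. C1-O8 breaks. C3-C1 rises to a double bond. The four reacting atoms C1, C3, C9 and O8 make a ring of four at the saddle point.

Now the forecaster's reasoning. The forecaster reasoned that C9 would take on cation character as the ring bond stretches, and that the two methyl groups would support it. It reasoned that C3 would take on anion character, and that the cyano group would spread that charge. The forecaster pictured the electrons of the ring bond pushing toward C1, so that the oxygen would be driven off toward C9. It expected the opening of the small ring to help as well. The forecaster argued that cutting a carbon-carbon and a carbon-oxygen bond at once in a neutral gas-phase molecule should be costly, and that the reach of the oxygen from C1 to C9 should be awkward. It expected the two supporting groups to bring the barrier down somewhat against an unsubstituted analogue.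

On geometry the forecaster reasoned that the ring bond should be broken further than the carbon-oxygen bond, since it thought both ends of the ring bond were supported. It expected both bonds to be clearly stretched at the saddle point. The forecaster thought the product should be the more stable side, but it judged that making and breaking would each stand near the middle. Its guess for the look of the transition state was central.

I turn to the calculation, geometry first. The saddle point shows lengths of 2.11 Å for C9-O8 and 2.40 Å for C9-C3 and 1.55 Å for C1-O8 at the transition state.

I want the bond orders next. A word on terms: by bond order is meant the Wiberg bond order in the IAO basis, by charge the IAO charge, at B3LYP-D3(BJ)/def2-SVP on the data set's geometries. The calculation gives C9-C3 with a bond order of 0.19 at the transition state and C1-O8 with a bond order of 0.77. The new bond appears as C9-O8 with a bond order of 0.33, and the carbon-carbon bond beside it as C3-C1 with a bond order of 1.14.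

How far has each bond come? For the ring bond, C9-C3 has made 79% of its change in bond order. For the two bonds to oxygen, C9-O8 has made 35% of its change in bond order, and C1-O8 has made 22% of its change in bond order. Over the set, on average the three forming and breaking bonds stand at 45% of their change in bond order. The calculation also gives a synchronicity of 0.62 at the transition state.

What of the charges? The calculation puts C9 with a charge of 0.25 e at the transition state and C3 with a charge of -0.26 e.

Now I need energies. The convention is this: unless something else is named, an energy here is an electronic energy at B3LYP-D3/TZVP in the gas phase, and a barrier is counted from the reactant as the data set optimised it on its own. Bond orders and charges are ours, at B3LYP-D3(BJ)/def2-SVP on the geometries of the RGD1 data set; the energies are that set's own, at B3LYP-D3/TZVP; the set assigned the saddle point to this reaction with a trained classifier, and it reports no path followed from it at a DFT level.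

The calculation gives a 50.2 kcal/mol barrier in electronic energy at B3LYP-D3/TZVP in the gas phase (above the reactant as the data set optimised it on its own). For the two sides it gives a reaction energy in electronic energy at B3LYP-D3/TZVP in the gas phase (between the molecules of the two sides, each as the data set optimised it on its own) that comes to -9.2 kcal/mol. The way back has a reverse barrier of 59.4 kcal/mol in electronic energy at B3LYP-D3/TZVP in the gas phase (above the product as the data set optimised it on its own).

I go through the verdicts one at a time. On the barrier: the blind forecast of 38.0 kcal/mol for the barrier in electronic energy at B3LYP-D3/TZVP in the gas phase (above the reactant as the data set optimised it on its own) lies 12.2 kcal/mol under the calculated value. On the ring bond: the blind forecast of 2.25 Å for C9-C3 at the transition state is 0.15 Å shorter than the calculated value and counts as a hit. On the carbon-oxygen bond at C1: the forecast of 2.05 Å for C1-O8 is 0.50 Å longer than the calculated value. On the look of the saddle point: the blind forecast that the transition state would be central holds: the transition state is central.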